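`CC(=O)OC[N+:6]([BH-:4](C)C)=[CH2:3]>>CC(=O)OC[N:6]([B:4](C)C)[CH3:3]`

`C[BH-:4](C)[N+:6](c1ccoc1)=[CH2:3]>>C[B:4](C)[N:6](c1ccoc1)[CH3:3]`

Each of the two reactions drawn here, read from left to right, is a hydride shift from boron to carbon in the Lewis adduct of a borane and an imine.

The single change between the two structures is the group on N6: an acetoxymethyl group in the acetoxymethyl member, a 3-furyl group in the 3-furyl member. In the acetoxymethyl member, a methylene carbon joins N6 to the oxygen of an ester group. In the 3-furyl member, N6 is bonded directly to a carbon of a five-membered ring with one oxygen, and that carbon has no bond to the ring oxygen. The rest of each reactant is drawn alike. N6 bears a formal positive charge and a double bond to the methylene carbon C3. It is also singly bonded to B4, which bears a formal negative charge, two methyl groups and the hydrogen H4. In both reactions the H4-C3 bond forms and the B4-H4 bond breaks, and in the same step C3-N6 drops to a single bond. N6 itself forms and breaks no bond, but it is bonded to both C3 and B4, so the changed group stands next to the atoms that exchange H4. Each product is a neutral molecule without formal charges: N6 carries a new methyl group made of C3 and the former H4, the unchanged group, and B4, which keeps its two methyl groups and has three bonds.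

The barriers are told at B3LYP-D3(BJ)/def2-SVP, in the gas phase, all of them; gaps of 1.0 kcal/mol or less are left uncalled; the geometries come from B3LYP-D3(BJ)/def2-SVP for both kinds of energy, the harmonic frequencies from the same level; the two barriers have one kind of zero: the reactant at its lowest located minimum; for the free energies every molecule counts as an ideal gas at 1 atm and 298.15 K.

The barriers in electronic energy are 25.4 kcal/mol for the acetoxymethyl member and 25.6 kcal/mol for the 3-furyl member: 0.2 kcal/mol apart, and so too close to call.

For the acetoxymethyl member the barrier in free energy is 25.6 kcal/mol, for the 3-furyl member it is 24.0 kcal/mol: the 3-furyl member has the lower one, by 1.6 kcal/mol.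

The barriers move by +0.2 kcal/mol for the acetoxymethyl member and by -1.6 kcal/mol for the 3-furyl member between electronic energy and free energy; with its sign, as the 3-furyl member's barrier less the acetoxymethyl member's, the gap reads +0.2 kcal/mol and then -1.6 kcal/mol: a move of 1.8 kcal/mol.

Over 115 counted pairs, made of 80 reactions of this class, the median size of a barrier's move is 0.7 kcal/mol, that of a gap's move 0.6 kcal/mol; 1.3 kcal/mol or less holds for eight of ten gaps; where the gap is called in electronic energy, in 75 pairs, the order holds in free energy in 66, turns in none and is too close to call in 9; this pair is one of those counted.

If a further pair of this class is in question, the gap in electronic energy carries over to free energy as it is, within 1.3 kcal/mol in eight cases of ten; a barrier by itself moves by 0.7 kcal/mol in the median, more than a gap (0.6 kcal/mol) but less than twice as far; the 1.3 kcal/mol comes from the spread of the gaps' moves and holds nothing of the error of the harmonic treatment.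

This pair's gap moves by 1.8 kcal/mol, beyond the 1.3 kcal/mol that eight of ten keep; in electronic energy the two are too close to call; in free energy the 3-furyl member has the lower barrier.

How often such an estimate holds was counted on some computed cases of the class; for further cases it may hold less often.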